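Which bonds have to be made and which broken in the step `[Cl:5][C:4][Cl:8].CCC(C)(C)[C:6]#[CH:3]>>CCC(C)(C)[C:6]1=[CH:3][C@@:4]1([Cl:5])[Cl:8]`, and what are the molecules on its two sides?

The step drawn here, read from left to right, is an addition of a singlet carbene to an alkyne (a cyclopropene forms).

The bonds to be made are C4-C3 and C4-C6. No bond has to be broken. Between C3 and C6 the drawing has a triple bond on the left and a double bond on the right.

Two molecules stand on the left. One is dichlorocarbene, in which C4 has only two neighbours, Cl5 and Cl8, and carries no hydrogen. The other is a terminal alkyne: C3 is its end carbon and bears one hydrogen, while C6 is bonded to a carbon that carries two methyl groups and an ethyl group.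

One molecule stands on the right, a cyclopropene with a three-membered carbon ring. C4 is the ring carbon with four single bonds, to C3, C6, Cl5 and Cl8. The two ring neighbours of C4 are the ends of the double bond, C3 with the hydrogen and C6 with the branched alkyl group.

By reaction energy is meant the difference between the separate, relaxed molecules of the two sides; both levels are run on one set of geometries, from B3LYP-D3(BJ)/def2-SVP; the energies are electronic, in the gas phase. From B3LYP/def2-SVP to B3LYP-D3(BJ)/def2-SVP this step's reaction energy goes from -68.1 kcal/mol to -75.2 kcal/mol; the shift is -7.1 kcal/mol. For this class (239 counted steps), the shift has a median of -4.7 kcal/mol, eight of ten from -7.8 kcal/mol to -3.3 kcal/mol; among those counted, this step lies inside that span. For a further step in this class, its reaction energy at B3LYP/def2-SVP less 4.7 kcal/mol stands for the one at B3LYP-D3(BJ)/def2-SVP, allowing 3.1 kcal/mol (how far that span reaches from its median); the margin tells how well the one level can stand in for the other in this class, not how accurate either is. Worked on this step, -68.1 kcal/mol less 4.7 kcal/mol makes -72.8 kcal/mol; at B3LYP-D3(BJ)/def2-SVP the calculation gives -75.2 kcal/mol; the two values lie 2.4 kcal/mol apart, inside the margin. On the same geometries the more reliable ωB97M-V/def2-TZVP gives this step a reaction energy of -68.8 kcal/mol.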